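`COC(=O)[C:1]1=[CH:10][C@@H:2]2[O:6][C:5](=O)[C@H:7]1[CH:4]=[C:11]2C(C)=O`

Two bonds have to break in this step, C7-C5 and C2-O6, and you can find both in the drawing: `COC(=O)[C:1]1=[CH:10][C@@H:2]2[O:6][C:5](=O)[C@H:7]1[CH:4]=[C:11]2C(C)=O>>COC(=O)[c:1]1[cH:10][cH:2][c:11](C(C)=O)[cH:4][cH:7]1.O=[C:5]=[O:6]`. The step drawn here, read from left to right, is a retro-Diels-Alder loss of carbon dioxide from the bicyclic adduct of a 2-pyrone and an alkyne.

Now read the left side with me, atom by atom. You have a bicyclic skeleton with two bridgehead carbons, C2 and C7, each carrying one hydrogen. Three bridges of two atoms join them. One runs through C10 and C1, and C1 carries the ester group. A second runs through C11 and C4, and C11 carries the acetyl group. The third runs through O6 and C5, and C5 also carries a carbonyl oxygen. In the drawing, C1-C10 and C4-C11 are the two double bonds of the carbon bridges.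

Now cut C7-C5 and C2-O6 with your pencil. The third bridge leaves as carbon dioxide, and O6-C5 rises to a double bond there. The six carbons C1, C10, C2, C11, C4 and C7 stay behind as a benzene ring, with the ester group and the acetyl group opposite each other, on C1 and C11.

So much you can read off the structures, and from here on you need the calculation. Two conventions come with it. Unless something else is named, an energy here is an electronic energy at B3LYP-D3(BJ)/def2-SVP in the gas phase, and a barrier is counted from the minimum at the reactant end of the path. Also, charges are IAO charges and bond orders are Wiberg bond orders in the IAO basis.

Where do C7-C5 and C2-O6 stand partway up the climb? At 26% of the stretch of the path in which the bonds change the electronic energy at B3LYP-D3(BJ)/def2-SVP in the gas phase is 12.9 kcal/mol above the minimum at the reactant end of the path, with C7-C5 at 1.70 Å (bond order 0.72), C2-O6 at 1.82 Å (0.59).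

Where does the transition state lie? The transition state lies at 35% of the stretch of the path in which the bonds change.

How high is it? The calculation puts the climb at a barrier of 14.1 kcal/mol in electronic energy above the minimum at the reactant end of the path at B3LYP-D3(BJ)/def2-SVP in the gas phase. Beside it stands a barrier of 18.9 kcal/mol in electronic energy above the minimum at the reactant end of the path at ωB97M-V/def2-TZVP//B3LYP-D3(BJ)/def2-SVP in the gas phase.

How far have the two breaking bonds come at that transition state? The two breaking bonds have made 39% of their change in bond order at the transition state, on average: by that measure (under 40% early, over 60% late) it is early; where it lies on the way, in per cent of the stretch, is another measure. The path runs in one stage.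

And on the other side of the transition state, where do C7-C5 and C2-O6 stand? At 95% of the stretch of the path in which the bonds change the electronic energy at B3LYP-D3(BJ)/def2-SVP in the gas phase is 22.9 kcal/mol below the minimum at the reactant end of the path, with C7-C5 at 2.35 Å (bond order 0.09), C2-O6 at 2.32 Å (0.03). The point at 95% of that stretch is not the path's end: its energy stands 31.3 kcal/mol above the minimum at the product end of the path. For the whole step, the calculation finds a reaction energy of -54.2 kcal/mol in electronic energy between the minima at the two ends of the path at B3LYP-D3(BJ)/def2-SVP in the gas phase.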